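What could the forecaster see, and what could it not? It saw the structures, the bonds that change, the level and the medium of the calculation; it saw no number. The step as drawn is `C/[N:8]=[CH:9]\[C:1](C)(O)[OH:5]>>C[N:8]1[C@H:9]([OH:5])[C@@:1]1(C)O`. On the left, C1 carries a methyl group and two hydroxyl groups, one of them O5, and is joined to C9. C9 is doubly bonded to N8, which bears a methyl group. On the right, C1, C9 and N8 make up a three-membered ring, O5 stands on C9, and C1 keeps its methyl group and its other hydroxyl group. So C1-N8 forms, C9-O5 forms, C1-O5 breaks, and C9-N8 drops to a single bond.

What must be known before anything can be said of this step? Three things: how high the barrier is, how long the changing bonds are at the transition state, and where that point lies on the path. None of them can be read off the drawing.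

The forecaster pictured the nitrogen as an internal nucleophile that would attack C1. It reasoned that O5 would slide across to C9 and never leave as a free species. The forecaster thought the methyl group on N8 would make the nitrogen a slightly better nucleophile. It thought the hydroxyl group staying on C1 could ease the loss of O5 by lone-pair donation. The forecaster expected a hydroxyl group to be a poor leaving group without acid. It judged that the new single bonds would fall short of paying for the lost double bond. It concluded that the transition state should lie late. The forecaster inferred its barrier from three bonds changing at once with no catalyst. It pictured C1-N8 as partly formed and C1-O5 as stretched at the transition state, with O5 bridging C1 and C9.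

What has to be settled now is the height of the climb. Unless something else is named, an energy here is an electronic energy at ωB97M-V/def2-TZVP on geometries from B3LYP-D3(BJ)/def2-SVP in the gas phase, and a barrier is counted from the minimum at the reactant end of the path. The calculation gives a barrier of 74.9 kcal/mol in electronic energy above the minimum at the reactant end of the path at ωB97M-V/def2-TZVP//B3LYP-D3(BJ)/def2-SVP in the gas phase. The blind forecast of 55.0 kcal/mol for the barrier in electronic energy above the minimum at the reactant end of the path at ωB97M-V/def2-TZVP//B3LYP-D3(BJ)/def2-SVP in the gas phase came out 19.9 kcal/mol too low.

And how do the two ends of the path compare? The computed answer is a 13.5 kcal/mol reaction energy in electronic energy between the minima at the two ends of the path at ωB97M-V/def2-TZVP//B3LYP-D3(BJ)/def2-SVP in the gas phase.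

Then the geometry of the saddle point, one bond at a time. What is the distance for the new bond to nitrogen, and what yardstick does it need? The yardstick is C1-N8 measuring 1.45 Å at the product end of the path, set beside C1-N8 measuring 2.45 Å at the transition state. The forecast of 2.05 Å for C1-N8 came out 0.40 Å too short.

The bond that breaks needs the same two values. Here the optimised structure has C1-O5 measuring 1.41 Å at the reactant end of the path and C1-O5 measuring 2.16 Å at the transition state. The forecast of 1.95 Å for C1-O5 came out 0.21 Å too short.

That leaves the new partner of O5. The computed structure shows C9-O5 measuring 1.70 Å, beside C9-O5 measuring 1.39 Å at the product end of the path. C1-O5 at the transition state, 2.16 Å, is longer than C9-O5, 1.70 Å.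

A second measure can be asked for. The bond orders are of Wiberg's kind, in the IAO basis and the charges are IAO charges, at B3LYP-D3(BJ)/def2-SVP. What does that measure say of the four bonds? The two new bonds have C1-N8 with a bond order of 0.20 at the transition state and C9-O5 with a bond order of 0.53. The bond that breaks and the former double bond have C1-O5 with a bond order of 0.23 and C9-N8 with a bond order of 1.41.

Has charge moved among the four atoms as well? At the nitrogen the pair of values is a charge of -0.25 e on N8 at the reactant end of the path and a charge of -0.44 e on N8 at the transition state. At the oxygen the pair is a charge of -0.54 e on O5 at the reactant end of the path and a charge of -0.64 e on O5 at the transition state. One carbon has a charge of -0.01 e on C9 at the reactant end of the path and a charge of 0.14 e on C9 at the transition state. The other has a charge of 0.38 e on C1 at the reactant end of the path and a charge of 0.37 e on C1 at the transition state.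

How far has each bond travelled between its two ends? C1-O5 stands at 77% of its change in bond order. For the new bonds, C9-O5 stands at 51% of its change in bond order, and C1-N8 stands at 17% of its change in bond order. Along the path C1-N8 lags behind C1-O5.

One question remains: where on the path does this saddle point stand? The three forming and breaking bonds have made 48% of their change in bond order on average at the transition state. The blind forecast that the transition state would be late does not hold: this is a central transition state.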